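How do I read this step from its structures, and how far apart do its barriers lie in two kinds of calculation?

Begin with the groups at the reacting atoms in `COC(=O)Oc1cccc[c:6]1[N+:2]#[C-:8]>>COC(=O)Oc1cccc[c:6]1[C:8]#[N:2]`. The step drawn here, read from left to right, is a rearrangement of an isocyanide to a nitrile. On the left, C6 is a carbon of a benzene ring, a ring of six carbons, and it carries no hydrogen: its three neighbours are two ring carbons and N2. The isocyanide group is attached to C6 through its nitrogen, N2, and the terminal atom of that group is C8. As drawn, N2 carries a formal positive charge, C8 carries a formal negative charge, and a triple bond joins the two. C8 has N2 as its one neighbour. One of the ring carbons beside C6 carries an oxygen, and that oxygen belongs to a methyl carbonate group: a carbonyl carbon with a double-bonded oxygen, the oxygen to the ring on one side and the oxygen to the methyl group on the other. None of the atoms of that group is a reacting atom. The other ring carbon beside C6 carries a hydrogen, as do the three ring carbons beyond it.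

Two bonds change: C6-N2 breaks and C6-C8 forms, in the same step. The two atoms of the group stay joined by a triple bond on both sides of the arrow. New in the product is the C6-C8 bond: a cyano group stands on C6 through its carbon, C8, with N2 as its terminal atom, and the drawn formal charges are gone.

The geometries come from B3LYP-D3(BJ)/def2-SVP; the barriers, electronic energies in the gas phase, count from the reactant at its lowest located minimum. -2.2 kcal/mol: by so much this step's barrier moves from B3LYP-D3(BJ)/def2-SVP, 42.3 kcal/mol, to B3LYP-D3(BJ)/def2-TZVP, 40.1 kcal/mol. The 192 steps of its class computed alike show -2.8 kcal/mol in the median for that change, eight of ten between -3.4 kcal/mol and -2.5 kcal/mol: this step lies over the upper end of that span. Add the class's median to a barrier at B3LYP-D3(BJ)/def2-SVP: in eight of ten or more of these steps the sum lay within 0.6 kcal/mol of the barrier at B3LYP-D3(BJ)/def2-TZVP; on a next step of the class allow for as much. This step's own sum, 39.5 kcal/mol, misses its barrier at B3LYP-D3(BJ)/def2-TZVP by 0.6 kcal/mol: within the allowance.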